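In `C[Si:9](C)(C)[O:7]/[CH:1]=[CH:2]\[CH:4]=[N:8]\c1ccco1>>C[Si:9](C)(C)[N:8](c1ccco1)/[CH:4]=[CH:2]\[CH:1]=[O:7]`, the bond N8-Si9 has to be made and the bond O7-Si9 has to be broken. These are the two bonds that appear or vanish as drawn. Si9 carries three methyl groups and keeps them throughout. On the right it stands on N8, which also bears the furan ring. O7 and N8 are the ends of a chain of five atoms, with C1, C2 and C4 between them, and the double bonds of that chain change places. C4-C2 rises to a double bond, and C1-O7 rises to a double bond. N8-C4 drops to a single bond, and C2-C1 drops to a single bond. On the left, a silylated oxygen stands on a carbon-carbon double bond that is joined to a carbon-nitrogen double bond. On the right, a silylated nitrogen stands on a carbon-carbon double bond that is joined to a carbon-oxygen double bond. The furan ring, five atoms with one oxygen among them, changes none of its bonds. The step drawn here, read from left to right, is a 1,5-shift of a silyl group from oxygen to nitrogen.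

The structures name the atoms that change partners, and they carry no energy. How high is the saddle point between the two minima? How far does that height differ from one level of theory to another? What separates the two ends of the path?

The saddle point and the minima on both sides were optimised at B3LYP-D3(BJ)/def2-SVP in the gas phase. Each further level below is a single-point energy on those structures. What follows is electronic energy at B3LYP-D3(BJ)/def2-SVP in the gas phase wherever nothing else is named, with each barrier counted from the minimum at the reactant end of the path. For the silyl transfer from O7 to N8, the calculation finds a barrier of 15.1 kcal/mol in electronic energy above the minimum at the reactant end of the path at B3LYP-D3(BJ)/def2-SVP in the gas phase. The first single point yields a barrier of 16.0 kcal/mol in electronic energy above the minimum at the reactant end of the path at M06-2X/def2-TZVP//B3LYP-D3(BJ)/def2-SVP in the gas phase. A second single point yields a barrier of 14.2 kcal/mol in electronic energy above the minimum at the reactant end of the path at PBE0-D3(BJ)/def2-TZVP//B3LYP-D3(BJ)/def2-SVP in the gas phase. The third returns a barrier of 15.0 kcal/mol in electronic energy above the minimum at the reactant end of the path at ωB97X-D/def2-SVP//B3LYP-D3(BJ)/def2-SVP in the gas phase.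

Now the two ends of the path. For `C[Si](C)(C)O/C=C\C=N\c1ccco1` going to `C[Si](C)(C)N(/C=C\C=O)c1ccco1`, the computed result is a reaction energy in electronic energy between the minima at the two ends of the path at B3LYP-D3(BJ)/def2-SVP in the gas phase that comes to 6.0 kcal/mol. The first single point on these minima yields a reaction energy in electronic energy between the minima at the two ends of the path at M06-2X/def2-TZVP//B3LYP-D3(BJ)/def2-SVP in the gas phase that comes to 6.9 kcal/mol. The second yields a reaction energy in electronic energy between the minima at the two ends of the path at PBE0-D3(BJ)/def2-TZVP//B3LYP-D3(BJ)/def2-SVP in the gas phase that comes to 6.5 kcal/mol. The third returns a reaction energy in electronic energy between the minima at the two ends of the path at ωB97X-D/def2-SVP//B3LYP-D3(BJ)/def2-SVP in the gas phase that comes to 3.6 kcal/mol.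

How far does each single-point barrier stand from the barrier at the level of the geometry? Taking the levels in the same sequence, going from B3LYP-D3(BJ)/def2-SVP to M06-2X/def2-TZVP//B3LYP-D3(BJ)/def2-SVP, in electronic energy in the gas phase, moves the barrier, counted from the minimum at the reactant end of the path, by 0.9 kcal/mol, which counts as about the same. For the second single point, going from B3LYP-D3(BJ)/def2-SVP to PBE0-D3(BJ)/def2-TZVP//B3LYP-D3(BJ)/def2-SVP, in electronic energy in the gas phase, moves the barrier, counted from the minimum at the reactant end of the path, by 1.0 kcal/mol, which counts as about the same. For the third, going from B3LYP-D3(BJ)/def2-SVP to ωB97X-D/def2-SVP//B3LYP-D3(BJ)/def2-SVP, in electronic energy in the gas phase, moves the barrier, counted from the minimum at the reactant end of the path, by 0.2 kcal/mol, which counts as about the same.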